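`Clc1ccc([N+:4]([CH-:6][CH:3]=[CH2:2])=[CH2:8])cc1`

An aryl ring with chlorine para to the nitrogen sits on N4 in `Clc1ccc([N+:4]([CH-:6][CH:3]=[CH2:2])=[CH2:8])cc1>>Clc1ccc([N:4]2[CH:6]=[CH:3][CH2:2][CH2:8]2)cc1`. As drawn, from left to right, this step is a 1,5-electrocyclisation of a C-vinyl azomethine ylide. The reactant `[CH2:2]=[CH:3][CH-:6][N+:4](=[CH2:8])c1ccc(Cl)cc1` has a formal positive charge on N4 and a formal negative charge on C6. Besides the aryl ring, N4 carries C8, a methylene end held by a double bond, and C6, held by a single bond. C6 bears one hydrogen and a single bond to C3. C3 bears one hydrogen and a double bond to C2, a second methylene end. C8 and C2 each carry two hydrogens and no other group. The product `Clc1ccc([N:4]2[CH:6]=[CH:3][CH2:2][CH2:8]2)cc1` is neutral and holds a five-membered ring of N4, C6, C3, C2 and C8. The new bond C8-C2 closes this ring. N4-C8 drops to a single bond, C3-C2 drops to a single bond, and C6-C3 rises to a double bond. A barrier is counted from the reactant at its lowest located minimum; the level is B3LYP-D3(BJ)/def2-SVP throughout, and the kind of energy is electronic; the geometries are those optimised in the gas phase, and a solvent model enters by single-point energies on them. This step's barrier is 8.7 kcal/mol in a conductor-like polarizable continuum model of acetonitrile and 8.1 kcal/mol in the SMD (solvation model based on density) continuum model of acetonitrile; the shift with the change of model is -0.6 kcal/mol. Taking the 169 counted steps of the class together, the shift of the barrier has -0.5 kcal/mol as its median and -0.6 kcal/mol to -0.3 kcal/mol as the span of eight in ten; this step belongs to those counted and lies at the lower edge of that span. If a further step of this class is in question, take 0.5 kcal/mol off the value in the conductor-like model of acetonitrile, and the result estimates that step's barrier in the SMD model of acetonitrile, the margin being 0.2 kcal/mol, the farthest that the span runs from its median; such a margin leaves each model's own error aside. Taking this step as the case, 8.7 kcal/mol less 0.5 kcal/mol is 8.2 kcal/mol; computed in the SMD model of acetonitrile, the barrier is 8.1 kcal/mol, so that 0.1 kcal/mol lies between the two, inside the margin; without the 0.5 kcal/mol of the rule the gap is 0.6 kcal/mol.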